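Which bonds change in the step `CC[C:3]#[N+:2][CH2-:7].C[C:8]#[C:5]c1cccc(Cl)c1>>CC[C:3]1=[N:2][CH2:7][C:8](C)=[C:5]1c1cccc(Cl)c1`, and what does its reaction energy come to?

The step drawn here, read from left to right, is a 1,3-dipolar cycloaddition of a nitrile ylide to an alkyne.

On the ylide side, C3 carries an ethyl group and C7 is a methylene end with two hydrogens. C3 is also the carbon of the ylide's triple bond to nitrogen. The formal positive charge is drawn on N2 and the formal negative charge on C7. On the alkyne side, C8 carries a methyl group, and C5 carries a phenyl ring with a chlorine atom meta to the triple bond, so the two ends of the alkyne bear different groups.

The reacting ends are C3 and C7 of the ylide and C5 and C8 of the alkyne. Two bonds form. C3-C5 is the new bond between the ethyl-bearing carbon and the carbon with the chlorophenyl group. C7-C8 is the new bond between the methylene end and the methyl-bearing carbon. No bond breaks as drawn. C5-C8, triple in the alkyne, is drawn double on the product side, and the triple bond at C3 is drawn there as a double bond to nitrogen.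

The product is one molecule with a new five-membered ring that holds one nitrogen atom. It is drawn with no formal charges, and the chlorophenyl group and the ring are joined by a single bond.

Throughout this class two molecules become one; each reaction energy is the difference between the separate, relaxed molecules of the two sides: what the product side has, less what the reactant side has; everything here is at B3LYP-D3(BJ)/def2-SVP in the gas phase, the geometries and harmonic frequencies too; each species counts as an ideal gas at 1 atm, 298.15 K.

The correction of this step is +20.9 kcal/mol: its reaction energy is -90.2 kcal/mol in electronic energy and -69.3 kcal/mol in free energy.

Two molecules end as one, so free motion has turned into vibration: the entropy term alone comes to +17.1 kcal/mol; zero-point energy and thermal enthalpy make up the other +3.8 kcal/mol of the correction.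

For the 22,021 computed steps of whatever class in which two molecules become one, the largest with 28 non-hydrogen atoms, the corrections have their median at +18.1 kcal/mol; +16.1 kcal/mol to +19.7 kcal/mol holds four in five; for a similar step of a class not counted here: add 18.1 kcal/mol to its electronic reaction energy; margin 2.0 kcal/mol. The margin is too narrow for some kinds of joining, though, whose correction is only about 15 kcal/mol.

The 296 steps counted for this class have their median correction at +19.5 kcal/mol, and four in five of the corrections lie between +18.7 kcal/mol and +20.5 kcal/mol; this step's own correction lies over that range.

With the class known, add 19.5 kcal/mol to a further step's electronic reaction energy to get the one in free energy, with a margin of 1.0 kcal/mol, that range's farthest reach from its median; neither margin says how accurate a reaction energy is at this level: each measures the spread of the correction.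

On this step the coarser rule gives -72.1 kcal/mol against -69.3 kcal/mol computed: 2.8 kcal/mol apart, outside the coarser rule's margin of 2.0 kcal/mol.

The class's rule, worked likewise: -90.2 kcal/mol plus 19.5 kcal/mol gives -70.7 kcal/mol, 1.4 kcal/mol from the computed -69.3 kcal/mol, outside the class's margin of 1.0 kcal/mol; on this step the class's rule is the closer of the two.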